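`C[O:7]/[C:2](N)=[CH:4]\[C:1]#N`

The bonds to be made and broken, O7-C1, C4-C1 and C2-O7, all stand in this drawing: `C[O:7]/[C:2](N)=[CH:4]\[C:1]#N>>C[O:7][C:1]#N.N[C:2]#[CH:4]`. A class here gathers steps in which the same bonds change; in this step a carbon-oxygen bond forms, a carbon-carbon bond breaks, a carbon-oxygen bond breaks and a carbon-carbon double bond becomes a triple bond; its fellow members are steps that start from one molecule, from a public data set, recomputed here. The sorting looks at the changing bonds and at which of them share an atom, at nothing beyond in the molecule; the members hold up to 10 non-hydrogen atoms. The starting material is one open-chain molecule built on the C2-C4 double bond. C2 carries an amino group and, through O7, a methoxy group. C4 carries one hydrogen and the cyano group, attached through its carbon, C1. As drawn, O7 and C1 stand cis across that double bond. The oxygen O7 is handed from one carbon to another: C2-O7 breaks and O7-C1 forms. C1 is cut from the chain as C4-C1 breaks, and C2-C4 becomes a triple bond in the same step. At the saddle point, O7, C1, C4 and C2 make up a ring of four atoms. The one molecule comes apart into two. One product is methyl cyanate, in which C1 now bears O7 in place of C4, beside its triple bond to nitrogen. The other is aminoacetylene, in which the new triple bond joins C2, bearing the amino group, to C4, bearing its hydrogen. In this class one molecule passes through the saddle point; level, geometries and harmonic frequencies: B3LYP-D3(BJ)/def2-SVP, gas phase; both barriers count from the minimum at the reactant end of the path. Vibrations keep half a quantum each even at absolute zero: the zero-point energy; its change on the way to the saddle point goes into the barrier. This step has an electronic barrier of 92.5 kcal/mol; with zero-point energy it stands at 89.5 kcal/mol: a correction of -3.0 kcal/mol. Counted over 78 of the class's steps, the correction has a median of -3.4 kcal/mol; the middle four fifths reach from -4.2 kcal/mol to -2.4 kcal/mol; the step told here lies inside that range. A margin of 1.0 kcal/mol around the electronic barrier less 3.4 kcal/mol took in at least four in five of these steps: keep it for a further step. The rule's answer for this step is 89.1 kcal/mol, the calculated barrier 89.5 kcal/mol; they part by 0.4 kcal/mol: inside the margin.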